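Two drawings to begin with: `N[C:6]#[C:12][CH:5](N)N>>N[C:5](N)=[CH:12][C-:6]=[NH2+]` is the first reaction and `C/[N:10]=[C:7](N)\[N:9]=[N:8]\N>>C[n:10]1[n:8](N)[n:9][c:7]1N` the second reaction. How do the barriers of the hydrogen shift on the amino alkyne and of the ring closure of the nitrogen chain compare, in electronic energy and in free energy?

I read a scheme with a pencil, atom by atom, and I will do the same here. Take the first reaction and walk along its starting molecule. It is a chain of three carbons. C6 carries an amino group and is joined by a triple bond to C12. C12 is joined by a single bond to C5. C5 bears two amino groups and the hydrogen H5. All the nitrogens in this molecule are amino groups, and every hydrogen other than H5 sits on one of those nitrogens.

Now the changes, one at a time. H5 moves from C5 to its neighbour C12. C12-H5 forms. C5-H5 breaks. C5-C12 rises to a double bond. C12-C6 drops to a single bond. The three carbons stay linked in the same order, and each amino nitrogen stays on the carbon that bore it. What is new at the end is a carbon with two amino groups on it, double-bonded to a carbon that now holds H5. At the other end of the chain, C6 is drawn with a minus charge, and its nitrogen is drawn with a plus charge and a double bond to C6. The starting molecule is drawn with no formal charges, and the triple bond is gone from the product. At the transition state, three of the four named atoms form a ring, and a bond that changes lies outside it.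

The second reaction also starts from an open chain. Its named atoms run N10, C7, N9, N8 along that chain: one carbon and three nitrogens. N10 bears a methyl group and is double-bonded to C7. C7 bears an amino group and is joined by a single bond to N9. N9 is double-bonded to N8, and N8 bears an amino group. The hydrogens here sit on the methyl group and on the two amino groups, and none of them is a labelled atom.

The pencil work is short this time. N8-N10 forms, joining the two ends of the labelled stretch. That new bond closes a ring of four atoms: N10, C7, N9 and N8. The product is this ring, with the methyl group on N10 and an amino group on each of C7 and N8. The drawing has no bond that breaks, and every hydrogen stays on the atom that held it. The product is drawn with no formal charges. At the transition state, the reacting atoms form a ring of four atoms.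

Now I put the two drawings next to each other. Both start from an open chain hung with amino groups, and both have multiple bonds in the labelled stretch: a triple bond in one, two double bonds in the other. In the first reaction a hydrogen changes its place, and the chain stays open. In the second reaction the hydrogens stay put, and the chain ends as a ring. The first chain carries its nitrogens as side groups, while the second chain has three nitrogens in the chain itself.

Side by side, one or more of the bonds that form or break in the first reaction end at a hydrogen atom, in the second reaction none does; both start from one molecule and end as one; the two are paired because their electronic barriers lie within 5.0 kcal/mol, their heavy atoms within three, they share no molecule and are not of one class.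

All barriers here stand at ωB97M-V/def2-TZVP on geometries from B3LYP-D3(BJ)/def2-SVP in the gas phase; each barrier is counted from the minimum at the reactant end of the path. Zero-point and thermal terms come from a frequency calculation at B3LYP-D3(BJ)/def2-SVP, at 298.15 K.

For the first reaction, in kcal/mol: 48.6 in electronic energy, 44.9 with zero-point energy, 44.5 as an enthalpy, 45.7 as a free energy (harmonic, 1 atm), 45.5 as a free energy (low modes after Grimme, 1 M).

For the second reaction, in kcal/mol: 48.2 in electronic energy, 47.5 with zero-point energy, 46.8 as an enthalpy, 48.5 as a free energy (harmonic, 1 atm), 48.3 as a free energy (low modes after Grimme, 1 M).

From 1 atm to 1 M neither free-energy barrier moves: in each reaction one species becomes one saddle point. What is left of the last step once the standard state is set aside, -0.2 in the first reaction and -0.2 kcal/mol in the second, is the low modes' treatment after Grimme.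

In electronic energy the two barriers lie within 1.0 kcal/mol of each other; in free energy (low modes after Grimme, 1 M) the second reaction's is the higher by 2.8 kcal/mol. Zero-point energy changes the first reaction's barrier less the second's by -3.0, the step to enthalpy by +0.3, the step to free energy by -0.5 and the last step by 0.0 kcal/mol: -3.2 kcal/mol in all, from +0.4 kcal/mol in electronic energy to -2.8 kcal/mol in free energy (low modes after Grimme, 1 M); a plus raises the first reaction's barrier against the second's. No other step moves the gap as far as zero-point energy does; among pairs of this kind (a hydrogen at the changing bonds in one reaction alone; both from one molecule to one) chosen as this one is, computed alike, in which one step leads at all, it is that step in 74 of every 100. Zero-point energy shifts the first reaction's barrier by -3.7 and the second reaction's by -0.7 kcal/mol; the lower of the two steps is the first reaction's.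

In the drawing of the alkyne, C5-H5 sits on the carbon that bears the two amino groups, right beside the triple bond. The drawings show seven bonds to hydrogen at the start of the first reaction and seven at the start of the second. Above 2,500 cm-1 the first reaction has seven modes in the reactant and six at the saddle point, the second seven and seven; in both the first count equals the number of bonds to hydrogen atoms; C5-H5, the one bond to hydrogen that breaks in the first reaction, stands beside one such mode that is missing at its saddle point; the second reaction has no bond to hydrogen that breaks and keeps every such mode.

The modes above 2,500 cm-1 move the first reaction's barrier by -4.0 and the second's by -0.4 kcal/mol: the first reaction's part is the lower; all other modes together move the first's by +0.3 and the second's by -0.3 kcal/mol.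

The zero-point step is the lower where a hydrogen is among the atoms whose bonds form or break, as in 79 of 100 pairs of this kind; here every pair of the kind is counted, whichever step leads, and only the two zero-point steps are compared.

In the first reaction one stretch of a bond to hydrogen, a mode above 2,500 cm-1, is there in the reactant and not at the saddle point: that of the bond that breaks; its zero-point energy comes off the barrier; all other modes together close again 0.6 kcal/mol of the gap of 3.6 kcal/mol that the modes above 2,500 cm-1 put between the two zero-point steps.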